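Look at the board: `C[B:9](C)[CH2:8][C:7](c1ccc([N+](=O)[O-])cc1)=[O:2]>>C[B:9](C)[O:2][C:7](c1ccc([N+](=O)[O-])cc1)=[CH2:8]`. B9-O2 forms and B9-C8 breaks, while C8-C7 rises to a double bond and C7-O2 drops to a single bond. The step drawn here, read from left to right, is a 1,3-shift of boron from carbon to oxygen in an alpha-boryl ketone. Read the left side with me. Boron carries two methyl groups and sits on the methylene carbon C8; C8 is joined to the carbonyl carbon C7, and C7 carries O2 and a para-nitrophenyl ring. On the right, the same boron sits on O2, and C8 is a methylene end of a carbon-carbon double bond.

What does it cost to carry boron across? And when someone tells you "the barrier", which number do they mean? One saddle point can be quoted in several correct ways, and you are going to walk through them in turn.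

You need a convention before any energy: the level is ωB97M-V/def2-TZVP//B3LYP-D3(BJ)/def2-SVP in the gas phase and the energies are given in electronic energy, unless something else is named; a barrier is counted from the reactant at its lowest located minimum. On that footing, the calculation gives the step a 9.4 kcal/mol barrier in electronic energy above the reactant at its lowest located minimum at ωB97M-V/def2-TZVP//B3LYP-D3(BJ)/def2-SVP in the gas phase.

What happens when vibrations enter? With the zero-point term included, the step has a 9.3 kcal/mol barrier in electronic energy with zero-point energy above the reactant at its lowest located minimum at ωB97M-V/def2-TZVP//B3LYP-D3(BJ)/def2-SVP in the gas phase. Now bring in the thermal terms: the saddle point then stands at an 8.5 kcal/mol barrier in enthalpy above the reactant at its lowest located minimum at ωB97M-V/def2-TZVP//B3LYP-D3(BJ)/def2-SVP in the gas phase.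

The free energy of activation is the Gibbs energy of the saddle point minus that of the reactant, each with its thermal terms included. Treated harmonically, it comes out as a 12.2 kcal/mol barrier in free energy (harmonic, 1 atm) above the reactant at its lowest located minimum at ωB97M-V/def2-TZVP//B3LYP-D3(BJ)/def2-SVP in the gas phase. Going from electronic energy to free energy (harmonic, 1 atm) at B3LYP-D3(BJ)/def2-SVP in the gas phase raises the barrier, counted from the reactant at its lowest located minimum, by 2.8 kcal/mol.

Does the treatment of the low modes matter? Handling them after Grimme, the calculation arrives at a 10.8 kcal/mol barrier in free energy (low modes after Grimme, 1 atm) above the reactant at its lowest located minimum at ωB97M-V/def2-TZVP//B3LYP-D3(BJ)/def2-SVP in the gas phase.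

And the standard state? Change it and you read a 12.2 kcal/mol barrier in free energy (harmonic, 1 M) above the reactant at its lowest located minimum at ωB97M-V/def2-TZVP//B3LYP-D3(BJ)/def2-SVP in the gas phase, and beside it a 10.8 kcal/mol barrier in free energy (low modes after Grimme, 1 M) above the reactant at its lowest located minimum at ωB97M-V/def2-TZVP//B3LYP-D3(BJ)/def2-SVP in the gas phase.

Where does the step lead? The step has a reaction energy in electronic energy between the minima at the two ends of the path at ωB97M-V/def2-TZVP//B3LYP-D3(BJ)/def2-SVP in the gas phase that comes to -18.3 kcal/mol. It also has a reaction energy in electronic energy between the minima at the two ends of the path at B3LYP-D3(BJ)/def2-SVP in the gas phase that comes to -19.3 kcal/mol.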